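Read from the drawing `C[C:1]#[N+:9][N-:5]/[CH:8]=[N:4]/c1ccc(Br)cc1>>C[c:1]1[n:9][n:5][cH:8][n:4]1-c1ccc(Br)cc1`, a methyl group sits on C1, a para-bromophenyl group sits on N4, and a lone hydrogen sits on C8. C1 is triply bonded to N9, which bears the formal positive charge. N5, next along the chain, bears the formal negative charge, and C8 links N5 to N4, with a double bond drawn to N4. The chain thus runs C1, N9, N5, C8, N4, and joining its two ends closes a five-membered ring. In the drawing of the product, C1-N4 forms, C1-N9 drops from a triple to a double bond, C8-N4 drops to a single bond and N5-C8 rises to a double bond. The step drawn here, read from left to right, is a ring closure of an N-imidoyl nitrile imine to a 4H-1,2,4-triazole.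

The saddle point of this closure and the minima on both sides were optimised at B3LYP-D3(BJ)/def2-SVP in the gas phase, and every other level named below is a single point on those geometries. What barrier belongs to this one saddle point at each level? How far from the geometry's own level does each of the other numbers stand? And what reaction energy goes with each level?

Unless something else is named, an energy here is an electronic energy at B3LYP-D3(BJ)/def2-SVP in the gas phase and a barrier is counted from the reactant at its lowest located minimum. For the barrier, the calculation gives a barrier of 6.2 kcal/mol at B3LYP-D3(BJ)/def2-SVP in the gas phase, in electronic energy, above the reactant at its lowest located minimum. The single points start with a barrier of 7.6 kcal/mol at B3LYP/def2-SVP//B3LYP-D3(BJ)/def2-SVP in the gas phase, in electronic energy, above the reactant at its lowest located minimum. Another single point yields a barrier of 7.2 kcal/mol at M06-2X/def2-TZVP//B3LYP-D3(BJ)/def2-SVP in the gas phase, in electronic energy, above the reactant at its lowest located minimum. The remaining one comes to a barrier of 6.1 kcal/mol at ωB97X-D/def2-TZVP//B3LYP-D3(BJ)/def2-SVP in the gas phase, in electronic energy, above the reactant at its lowest located minimum.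

Now the reaction energies, taken in the same order of levels. The step carries a reaction energy of -48.0 kcal/mol at B3LYP-D3(BJ)/def2-SVP in the gas phase, in electronic energy, between the reactant and the product, each at its lowest located minimum. The first single point brings a reaction energy of -44.9 kcal/mol at B3LYP/def2-SVP//B3LYP-D3(BJ)/def2-SVP in the gas phase, in electronic energy, between the reactant and the product, each at its lowest located minimum. Next comes a reaction energy of -51.8 kcal/mol at M06-2X/def2-TZVP//B3LYP-D3(BJ)/def2-SVP in the gas phase, in electronic energy, between the reactant and the product, each at its lowest located minimum, and the series closes with a reaction energy of -53.9 kcal/mol at ωB97X-D/def2-TZVP//B3LYP-D3(BJ)/def2-SVP in the gas phase, in electronic energy, between the reactant and the product, each at its lowest located minimum.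

How far does each barrier stand from the geometry's own level? The dispersion term comes first: at B3LYP-D3(BJ)/def2-SVP, in electronic energy, the D3(BJ) dispersion term lowers the barrier, counted from the reactant at its lowest located minimum, by 1.4 kcal/mol. For the next level in the series, with B3LYP-D3(BJ)/def2-SVP as the reference, M06-2X/def2-TZVP//B3LYP-D3(BJ)/def2-SVP moves the barrier, counted from the reactant at its lowest located minimum, by no more than 1.0 kcal/mol, in electronic energy in the gas phase: the two values count as about the same. For the remaining level, with B3LYP-D3(BJ)/def2-SVP as the reference, ωB97X-D/def2-TZVP//B3LYP-D3(BJ)/def2-SVP moves the barrier, counted from the reactant at its lowest located minimum, by no more than 0.1 kcal/mol, in electronic energy in the gas phase: the two values count as about the same.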